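The reactant `CC(=O)/C(N)=C/O` is an open chain, and its labelled form `C[C:3](=[O:8])/[C:4](N)=[CH:9]/O` shows where the groups sit. C3 is a ketone carbon that carries a methyl group and the oxygen O8. Its neighbour C4 bears an amino group and is drawn with a double bond to C9. C9 is the chain end and holds one hydrogen and a hydroxyl group. In the product `C[C:3]1=[C:4](N)[CH:9](O)[O:8]1` the ends are joined, so a ring of four atoms results: O8, C3, C4 and C9. The bond C9-O8 forms. As drawn, C4-C9 drops to a single bond, C3-C4 rises to a double bond, and C3-O8 drops to a single bond. The drawing breaks none of the bonds of the chain. In the product C9 carries two oxygen atoms, its own hydroxyl group and the ring oxygen.

From these structures the forecaster reasoned that the amino and hydroxyl groups push electron density into the conjugated chain and thereby stabilise the reactant. It reasoned that ring closure would destroy this conjugation and would turn C9 into a saturated carbon inside a small ring with a double bond. The remaining donation from the amino group was thought to be too weak to compensate. The forecaster concluded that the product should lie above the reactant, and it inferred that the transition state would therefore come late. The forecaster pictured a single twisting of the terminal carbon toward the oxygen with the pi electrons reorganising alongside, so no resting place on the way was expected. The forecaster argued that the cost of the small ring and the lost conjugation should set the height of the barrier.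

Two conventions come next. For the energies, the level is B3LYP-D3(BJ)/def2-SVP in the gas phase and the energies are given in electronic energy, unless something else is named; a barrier is counted from the minimum at the reactant end of the path. For the bonds, the bond orders are of Wiberg's kind, in the IAO basis.

The path can be followed through the distance between the chain end and the carbonyl oxygen. Near the start of the relevant stretch, at 1% of the stretch of the path in which the bonds change the electronic energy at B3LYP-D3(BJ)/def2-SVP in the gas phase is 28.9 kcal/mol above the minimum at the reactant end of the path, with C9-O8 at 2.35 Å (bond order 0.10). What to look at next is the same contact near the product end of that stretch, where at 98% of that stretch the energy is 35.6 kcal/mol, with C9-O8 at 1.52 Å (bond order 0.82).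

How high is the top between these points? The calculation gives a 44.5 kcal/mol barrier in electronic energy above the minimum at the reactant end of the path at B3LYP-D3(BJ)/def2-SVP in the gas phase. On the same geometries it gives a 42.3 kcal/mol barrier in electronic energy above the minimum at the reactant end of the path at ωB97M-V/def2-TZVP//B3LYP-D3(BJ)/def2-SVP in the gas phase. On the height, the blind forecast of 45.0 kcal/mol for the barrier in electronic energy above the minimum at the reactant end of the path at B3LYP-D3(BJ)/def2-SVP in the gas phase came out 0.5 kcal/mol too high, which counts as a hit.

Where does the top lie along the stretch? According to the calculation, the transition state lies at 49% of the stretch of the path in which the bonds change. On its position, the blind forecast that the transition state would be late does not hold: judged by how far the bond changes have come, the transition state is central.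

Last comes the form of the path as a whole: the forecast that the path would run in one stage holds: the path runs in one stage.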